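Start with what you can read straight off the drawing, and here is the reaction: `COC(=O)[CH-:8][S@@+:1](C)[CH2:2]/[CH:9]=[CH:5]/C1CC1>>COC(=O)[C@@H:8]([S:1]C)[C@@H:5](C1CC1)[CH:9]=[CH2:2]`. On the left-hand side, C8 carries the formal negative charge, and it bears a hydrogen and a methyl ester group. Next to it sits S1, with the formal positive charge, and S1 holds three carbons: C8, a methyl group and the methylene carbon C2. From C2 you walk on to C9, and C9 is double-bonded to C5. C5 in turn carries a cyclopropyl ring. The step drawn here, read from left to right, is a [2,3]-sigmatropic rearrangement of an allylic sulfonium or ammonium ylide.

Now compare the right-hand side. C8 has kept S1, the ester group and its hydrogen, and it has a new neighbour, C5. S1 is neutral there and holds C8 and the methyl group. Trace the chain C8, S1, C2, C9, C5 on the left: its two ends, C8 and C5, are the atoms that become bonded. So C5-C8 forms and C2-S1 breaks. In the same step C9-C2 rises to a double bond and C5-C9 drops to a single bond, which leaves a terminal vinyl group on C5.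

To follow this along the path, you need a yardstick for energy and one for bonds. What follows is electronic energy at B3LYP-D3(BJ)/def2-SVP in the gas phase, with each barrier counted from the minimum at the reactant end of the path, wherever nothing else is named. For the bonds, the bond orders are of Wiberg's kind, in the IAO basis.

Put your eye on the two bonds drawn as changing, C5-C8 and C2-S1. At 24% of the stretch of the path in which the bonds change, the electronic energy at B3LYP-D3(BJ)/def2-SVP in the gas phase is 6.1 kcal/mol above the minimum at the reactant end of the path, with C5-C8 at 2.81 Å (bond order 0.11), C2-S1 at 2.27 Å (0.49).

Where does the transition state lie? The transition state lies at 47% of the stretch of the path in which the bonds change. And is that early, central or late? Early or late is judged here by the bond orders: on average the two forming and breaking bonds have come 46% of their way at the transition state (early under 40%, late over 60%), which makes it central; the place on the way, in per cent of the stretch, is a second measure. How high does the path go there? The climb comes out as a barrier of 8.3 kcal/mol at B3LYP-D3(BJ)/def2-SVP in the gas phase, in electronic energy, above the minimum at the reactant end of the path. Beside it stands a barrier of 18.5 kcal/mol at ωB97M-V/def2-TZVP//B3LYP-D3(BJ)/def2-SVP in the gas phase, in electronic energy, above the minimum at the reactant end of the path. The path has a single stage.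

Now take C2-S1 and C5-C8 as a pair. Do these two bonds change together or one after the other? Along the path C5-C8 lags behind C2-S1. Which of them is ahead at the transition state? At the transition state, C2-S1 is further along than C5-C8. And where does each bond reach the middle of its change? C2-S1 reaches half of its change at 34% of the stretch of the path in which the bonds change, and C5-C8 reaches half of its change at 65% of that stretch.

Go back to C5-C8 and C2-S1 now. At 97% of the stretch of the path in which the bonds change, the electronic energy at B3LYP-D3(BJ)/def2-SVP in the gas phase is 9.8 kcal/mol below the minimum at the reactant end of the path, with C5-C8 at 1.66 Å (bond order 0.88), C2-S1 at 2.93 Å (0.03). The point at 97% of that stretch is not the path's end: its energy stands 22.4 kcal/mol above the minimum at the product end of the path. The calculation gives a -32.2 kcal/mol reaction energy at B3LYP-D3(BJ)/def2-SVP in the gas phase, in electronic energy, between the minima at the two ends of the path.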